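Start with what is drawn. The reactant `CS[C:7]([S:2][CH2:3][CH:1]=[CH2:9])=[CH2:6]` has a carbon, C7, that carries two sulfur substituents and a terminal methylene, C6. One sulfur bears a methyl group and stays out of the reaction. The other sulfur, S2, is tied through the methylene C3 to a vinyl group made of C1 and C9. So an allyl group hangs on S2, and S2 hangs on a double bond. The product `CS[C:7](=[S:2])[CH2:6][CH2:9][CH:1]=[CH2:3]` keeps the methylthio group on C7 and has a butenyl chain in place of the allyl sulfide.

Reading one structure against the other gives the bond changes. C6-C9 forms. S2-C3 breaks. C7-S2 rises to a double bond and C6-C7 drops to a single bond. C3-C1 rises to a double bond and C1-C9 drops to a single bond. The reacting atoms form a ring of six atoms at the transition state, and the shape studied is the boat.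

What would one expect from the structures alone? The forecaster reasoned that the six atoms shift their bonds around the ring in a single pericyclic event, so the path should have one transition state and nothing in between. The forecaster thought that a boat would cost extra over a chair. It reasoned that the sulfur-carbon bond should be easy to break, and that the methylthio group on C7 should help the developing thiocarbonyl, so the barrier was expected to stay within bounds. The forecaster argued that the soft sulfur-carbon bond should stretch before the stiff carbon-carbon bond closes. The forecaster judged that a thiocarbonyl would be a poor energy sink, so the transition state should sit midway along the path.

Now the walk along the path. For the conventions, the level is B3LYP-D3(BJ)/def2-SVP in the gas phase and the energies are given in electronic energy, unless something else is named; a barrier is counted from the minimum at the reactant end of the path. For the bonds, by bond order is meant the Wiberg bond order in the IAO basis.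

The place to look on the way up is the pair of bonds at the two ends of the allyl group: at 24% of the stretch of the path in which the bonds change the electronic energy at B3LYP-D3(BJ)/def2-SVP in the gas phase is 13.3 kcal/mol above the minimum at the reactant end of the path, with C6-C9 at 2.60 Å (bond order 0.10), S2-C3 at 2.10 Å (0.76).

Next comes the top. The calculation finds a barrier in electronic energy above the minimum at the reactant end of the path at B3LYP-D3(BJ)/def2-SVP in the gas phase that comes to 18.6 kcal/mol. Single-point energies on the same geometries give a barrier in electronic energy above the minimum at the reactant end of the path at ωB97M-V/def2-TZVP//B3LYP-D3(BJ)/def2-SVP in the gas phase that comes to 26.1 kcal/mol. On the height, the blind forecast of 32.0 kcal/mol for the barrier in electronic energy above the minimum at the reactant end of the path at B3LYP-D3(BJ)/def2-SVP in the gas phase lies 13.4 kcal/mol over the calculated value.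

Where along the bond changes does the top stand? The transition state lies at 49% of the stretch of the path in which the bonds change. The blind forecast that the transition state would be central holds: judged by how far the bond changes have come, the transition state is central.

Beyond the top, the thing to watch is how the two bonds stand near the product end: at 98% of the stretch of the path in which the bonds change the electronic energy at B3LYP-D3(BJ)/def2-SVP in the gas phase is 3.3 kcal/mol below the minimum at the reactant end of the path, with C6-C9 at 1.61 Å (bond order 0.92), S2-C3 at 2.79 Å (0.05).

How is the path built between these ends? With regard to its shape, the blind forecast that the path would run in one stage holds: the path has a single stage.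

That leaves the sequence of the two bonds. S2-C3 reaches half of its change at 48% of the stretch of the path in which the bonds change, and C6-C9 reaches half of its change at 59% of that stretch. As to which goes when, the blind forecast that S2-C3 would change before C6-C9 along the path has the numbers leaning for it: they put S2-C3 ahead, though not by enough on every measure for a firm call.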